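`c1(n(nc(c1)-c1ncc([c:6](n1)[O-:7])S(=O)(=O)C)Cc1ccccc1F)-c1ccon1.[CH3:9][Cl:1]`

Two bonds concern you today, O7-C9 and C9-Cl1, and here they are in the reaction as drawn: `c1(n(nc(c1)-c1ncc([c:6](n1)[O-:7])S(=O)(=O)C)Cc1ccccc1F)-c1ccon1.[CH3:9][Cl:1]>>c1([c:6](nc(-c2cc(n(n2)Cc2ccccc2F)-c2ccon2)nc1)[O:7][CH3:9])S(C)(=O)=O.[Cl-:1]`. What do you see on the left? O7 is bonded to the ring carbon C6 and carries the formal negative charge of the substrate, while C9 is the methyl carbon of the chloromethane, bonded to Cl1. And on the right? O7-C9 forms, C9-Cl1 breaks, and in the product Cl1 is chloride, with the negative charge. The step is a substitution of halide by an aryloxide. Now ask yourselves two things. How high is the barrier of this step? And when you say "the barrier", which number do you mean, given that one saddle point can be quoted in several ways?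

Let us fix the terms: the zero is the isolated molecules, in gas-phase electronic energy, unless noted. Coordinates and energies were taken from OrbMol v2, a neural network potential. Take the plain case. This step has a barrier that comes to 10.0 kcal/mol above the isolated molecules, in electronic energy. Is that the whole answer? Look at the kind of energy next. The barrier from the isolated molecules rises by 12.7 kcal/mol once free energy (1 atm, 298 K, Grimme's treatment of low modes) is used instead of electronic energy. Treating the low modes after Grimme means that the entropy of each vibration lies between that of a harmonic oscillator and that of a free rotor, the softer the vibration the closer to the rotor, while zero-point energy and enthalpy stay harmonic. With that treatment in place this step has a barrier that comes to 22.7 kcal/mol above the isolated molecules, in free energy. A single initial conformer lies behind the barrier.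

And the zero? You have two partners here, the substrate and the chloromethane, and the count can begin in two places. Take the other zero and you get a barrier that comes to 20.5 kcal/mol above the two partners' complex, in electronic energy. Side by side, from the partners' complex the electronic barrier is 10.5 kcal/mol higher than from the separated molecules. What about free energy from that same zero? The step has a barrier that comes to 22.8 kcal/mol above the partners' complex, in free energy. The potential aims to copy ωB97M-V in def2-TZVPD.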